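The forecaster could see the structures, the bonds that change, the level of theory, the medium and what was asked. It could see no number of the calculation. Its whole material was this reaction: `CC(=O)[CH:3]=[N+:5]=[N-:6].Fc1cccc(C[C:8]#[CH:7])c1>>CC(=O)[C@@H:3]1[N:5]=[N:6][CH:7]=[C:8]1Cc1cccc(F)c1`.

As drawn, from left to right, this step is a 1,3-dipolar cycloaddition of a diazo compound to an alkyne.

Partner A is `CC(=O)[CH:3]=[N+:5]=[N-:6]`, which bears C3, N5 and N6, and partner B is `[CH:7]#[C:8]Cc1cccc(F)c1`, which bears C7 and C8. C3 carries the acetyl group and a hydrogen and is bonded to N5, and N5 is bonded to the terminal nitrogen N6. C7 is the alkyne carbon that bears a hydrogen. C8 bears a methylene link to a benzene ring, with a fluorine meta to that link. Two bonds form, C3-C8 and N6-C7, and the drawn product holds a five-membered ring of C3, N5, N6, C7 and C8. C3-N5 drops to a single bond. The triple bond between C7 and C8 is drawn double in the product.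

What should the barrier be? The forecaster reasoned that the acetyl group on C3 would draw electron density from the carbon of the dipole. It expected this to slow the approach to an alkyne with only a benzylic substituent. The forecaster judged that the barrier above the complex of the two partners would exceed that of a simple nucleophilic addition.

How should the forming bonds compare? The forecaster reasoned that C3 would be the more nucleophilic and more polarizable end of the dipole. It expected C3-C8 to be clearly the more advanced bond at the saddle point, with N6-C7 lagging behind as the longer contact.

What should the transition state look like? The forecaster expected both forming bonds to be still far from their final values and the alkyne to be only partly bent. It concluded that the transition state would be central.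

Now the calculation, beginning with the height of the climb. Unless something else is named, an energy here is an electronic energy at ωB97M-V/def2-TZVP on geometries from B3LYP-D3(BJ)/def2-SVP in the gas phase and a barrier is counted from the complex of the two partners. For this step the calculation gives a 24.5 kcal/mol barrier in electronic energy above the complex of the two partners at ωB97M-V/def2-TZVP//B3LYP-D3(BJ)/def2-SVP in the gas phase. The blind forecast of 19.5 kcal/mol for the barrier in electronic energy above the complex of the two partners at ωB97M-V/def2-TZVP//B3LYP-D3(BJ)/def2-SVP in the gas phase lies 5.0 kcal/mol under the calculated value. The same path closes with a -43.4 kcal/mol reaction energy in electronic energy between the minima at the two ends of the path at ωB97M-V/def2-TZVP//B3LYP-D3(BJ)/def2-SVP in the gas phase.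

What do the forming bonds measure? The finished ring has C3-C8 at 1.50 Å at the product end of the path and N6-C7 at 1.42 Å. The calculation then shows C3-C8 at 2.27 Å at the transition state. The forecast of 2.22 Å for C3-C8 is 0.05 Å shorter than the calculated value and counts as a hit. For the contact between nitrogen and carbon, the optimised structure has N6-C7 at 2.18 Å. The forecast of 2.60 Å for N6-C7 is 0.42 Å longer than the calculated value.

What motion carries the system across the saddle point? The computed structure has a single imaginary frequency of 488i cm-1. Of the stretching of the two forming bonds in the imaginary mode, C3-C8 makes up 58%. The path has a single stage.

Which pair of frontier orbitals stands closest? Partner A has the HOMO of partner A at -6.9 eV at B3LYP-D3(BJ)/def2-SVP and the LUMO of partner A at -2.2 eV at B3LYP-D3(BJ)/def2-SVP. Partner B has the HOMO of partner B at -6.9 eV at B3LYP-D3(BJ)/def2-SVP and the LUMO of partner B at -0.7 eV at B3LYP-D3(BJ)/def2-SVP. The gap from the HOMO of partner B to the LUMO of partner A at B3LYP-D3(BJ)/def2-SVP, 4.7 eV, is smaller than the gap from the HOMO of partner A to the LUMO of partner B at B3LYP-D3(BJ)/def2-SVP, 6.2 eV.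

Which way does charge move between the partners? Bond orders are Wiberg bond orders in the IAO basis and charges are IAO charges, at B3LYP-D3(BJ)/def2-SVP. On the charges, partner A has given up 0.04 e of charge at the transition state, and partner B has taken up 0.04 e of charge at the transition state.

How far along is the transition state? The calculation has a bond order of 0.29 for C3-C8 at the transition state and a bond order of 0.32 for N6-C7. Alongside these stand a bond order of 1.25 for C3-N5, a bond order of 2.51 for C8-C7 and a bond order of 2.28 for N5-N6. The two forming bonds have made 29% of their change in bond order on average, and at the transition state, C3-C8 and N6-C7 are about equally far along. The blind forecast that the transition state would be central does not hold: this is an early transition state.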